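`Cl[C:6]([CH:5]=[CH2:4])=[CH2:3].CC[C:2](C)=[S:1]`

C4-C2 forms and C3-S1 forms in `Cl[C:6]([CH:5]=[CH2:4])=[CH2:3].CC[C:2](C)=[S:1]>>CC[C@@:2]1(C)[CH2:4][CH:5]=[C:6](Cl)[CH2:3][S:1]1`. C2-S1 drops to a single bond, C4-C5 drops to a single bond, C6-C3 drops to a single bond, and C5-C6 rises to a double bond. The chlorine stays on C6, and the ethyl and methyl groups stay on C2. The product ring has six atoms as drawn: S1, C2, C4, C5, C6 and C3.

As drawn, from left to right, this step is a hetero-Diels-Alder reaction of a diene with a thiocarbonyl compound.

The saddle point for these notes is the endo one, with ethyl as the reference group. Open questions for me: how high does that saddle point stand? Which kind of energy am I quoting, and from which zero do I count? One saddle point, several correct numbers, and I want them all in one place.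

Ground rule: the setting, unless another is named: electronic energy, ωB97M-V/def2-TZVP//B3LYP-D3(BJ)/def2-SVP, the gas phase, with a barrier measured from the separated molecules. Bare electronic energy goes first: the calculation places the saddle point at a barrier of 14.5 kcal/mol in electronic energy above the separated molecules at ωB97M-V/def2-TZVP//B3LYP-D3(BJ)/def2-SVP in the gas phase.

Zero-point energy is the vibrational energy a molecule keeps even in its lowest vibrational state. With that term included, the saddle point stands at a barrier of 16.0 kcal/mol in electronic energy with zero-point energy above the separated molecules at ωB97M-V/def2-TZVP//B3LYP-D3(BJ)/def2-SVP in the gas phase. Enthalpy comes next, and the saddle point lands at a barrier of 15.3 kcal/mol in enthalpy above the separated molecules at ωB97M-V/def2-TZVP//B3LYP-D3(BJ)/def2-SVP in the gas phase. Going from electronic energy to enthalpy at B3LYP-D3(BJ)/def2-SVP in the gas phase moves the barrier, counted from the separated molecules, by 0.8 kcal/mol: the two values count as about the same.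

Free energy is the next kind, and here I note a barrier of 29.4 kcal/mol in free energy (harmonic, 1 atm) above the separated molecules at ωB97M-V/def2-TZVP//B3LYP-D3(BJ)/def2-SVP in the gas phase. Going from electronic energy to free energy (harmonic, 1 atm) at B3LYP-D3(BJ)/def2-SVP in the gas phase raises the barrier, counted from the separated molecules, by 14.9 kcal/mol. Switching the treatment of the low modes gives a barrier of 29.9 kcal/mol in free energy (low modes after Grimme, 1 atm) above the separated molecules at ωB97M-V/def2-TZVP//B3LYP-D3(BJ)/def2-SVP in the gas phase. Switching the standard state of the harmonic treatment gives a barrier of 27.5 kcal/mol in free energy (harmonic, 1 M) above the separated molecules at ωB97M-V/def2-TZVP//B3LYP-D3(BJ)/def2-SVP in the gas phase. With both switches, the saddle point stands at a barrier of 28.0 kcal/mol in free energy (low modes after Grimme, 1 M) above the separated molecules at ωB97M-V/def2-TZVP//B3LYP-D3(BJ)/def2-SVP in the gas phase.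

Now the zero. Every number so far starts from the separated molecules. The two partners also form a complex, and that minimum is a starting point of its own. From the complex, the calculation has a barrier of 17.6 kcal/mol in electronic energy above the complex of the two partners at ωB97M-V/def2-TZVP//B3LYP-D3(BJ)/def2-SVP in the gas phase. Enthalpy from that complex shows a barrier of 17.1 kcal/mol in enthalpy above the complex of the two partners at ωB97M-V/def2-TZVP//B3LYP-D3(BJ)/def2-SVP in the gas phase. Free energy from that complex shows a barrier of 21.4 kcal/mol in free energy (harmonic, 1 atm) above the complex of the two partners at ωB97M-V/def2-TZVP//B3LYP-D3(BJ)/def2-SVP in the gas phase. With the Grimme treatment of the low modes I note a barrier of 20.3 kcal/mol in free energy (low modes after Grimme, 1 atm) above the complex of the two partners at ωB97M-V/def2-TZVP//B3LYP-D3(BJ)/def2-SVP in the gas phase.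

How far apart do the two zeros lie? Counted from the complex of the two partners the barrier in electronic energy at B3LYP-D3(BJ)/def2-SVP in the gas phase is 5.1 kcal/mol higher than counted from the separated molecules. The depth of the complex is no sharp number here: in a double-zeta basis close partners borrow each other's basis functions, and that lowers both the complex and the transition state by a few kcal/mol against the separated molecules.

Where does the step lead? The step ends with a reaction energy that comes to -34.1 kcal/mol in electronic energy between the minima at the two ends of the path at ωB97M-V/def2-TZVP//B3LYP-D3(BJ)/def2-SVP in the gas phase. The same path shows a reaction energy that comes to -30.1 kcal/mol in electronic energy between the minima at the two ends of the path at B3LYP-D3(BJ)/def2-SVP in the gas phase.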